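How high is the barrier of this step, and how far does its number differ from level to level?

Start with the drawing: `C[C:6]1(C)[CH:2]=[CH:3][CH:1]=[C:4]([N+](=O)[O-])[S:9]1>>C[C:6](C)=[CH:2]/[CH:3]=[CH:1]\[C:4]([N+](=O)[O-])=[S:9]`. Look at the two atoms bonded to the sulfur, S9, on the left. C6 is saturated and carries two methyl groups. C4 is doubly bonded to C1 and carries the nitro group. Between C6 and C4 run C2, C3 and C1, each with one hydrogen, and with S9 and the two substituted carbons these atoms close a six-membered ring.

On the right the ring is gone. S9-C6 breaks, and S9 stays on C4 alone. S9-C4 rises to a double bond, C6-C2 rises to a double bond, and C3-C1 rises to a double bond. C2-C3 drops to a single bond, and C1-C4 drops to a single bond. The two methyl groups stay on C6, and the nitro group stays on C4.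

The step drawn here, read from left to right, is a six-electron ring opening of a 2H-thiopyran, in which the bond from sulfur to the saturated ring carbon breaks, to an open-chain thiocarbonyl compound with a cis middle double bond.

The drawing ends there, and two questions stay open. How high is the barrier, and how far does that number differ when the same structures go to another level? The saddle point and the minima on both sides were optimised at B3LYP-D3(BJ)/def2-SVP, and each other level here is a single point on those geometries.

The setting, unless another is named: electronic energy, B3LYP-D3(BJ)/def2-SVP, the gas phase, with a barrier measured from the reactant at its lowest located minimum. The calculation gives a 24.3 kcal/mol barrier at B3LYP-D3(BJ)/def2-SVP in the gas phase, in electronic energy, above the reactant at its lowest located minimum for this step. The step as a whole carries a 13.2 kcal/mol reaction energy at B3LYP-D3(BJ)/def2-SVP in the gas phase, in electronic energy, between the reactant and the product, each at its lowest located minimum.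

Now keep the structures and take ωB97X-D/def2-SVP. What does the barrier come to there? This single point shows a 30.1 kcal/mol barrier at ωB97X-D/def2-SVP//B3LYP-D3(BJ)/def2-SVP in the gas phase, in electronic energy, above the reactant at its lowest located minimum. Beside it stands a 17.4 kcal/mol reaction energy at ωB97X-D/def2-SVP//B3LYP-D3(BJ)/def2-SVP in the gas phase, in electronic energy, between the reactant and the product, each at its lowest located minimum. In electronic energy in the gas phase, the change from B3LYP-D3(BJ)/def2-SVP to ωB97X-D/def2-SVP//B3LYP-D3(BJ)/def2-SVP raises the barrier, counted from the reactant at its lowest located minimum, by 5.8 kcal/mol.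

The remaining level is ωB97M-V/def2-TZVP, and the same question goes to it. This single point yields a 32.4 kcal/mol barrier at ωB97M-V/def2-TZVP//B3LYP-D3(BJ)/def2-SVP in the gas phase, in electronic energy, above the reactant at its lowest located minimum. With it comes a 20.4 kcal/mol reaction energy at ωB97M-V/def2-TZVP//B3LYP-D3(BJ)/def2-SVP in the gas phase, in electronic energy, between the reactant and the product, each at its lowest located minimum. In electronic energy in the gas phase, the change from B3LYP-D3(BJ)/def2-SVP to ωB97M-V/def2-TZVP//B3LYP-D3(BJ)/def2-SVP raises the barrier, counted from the reactant at its lowest located minimum, by 8.1 kcal/mol.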